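Start with the drawing and look at the groups: `C1CC[CH:7]=[N+:6]([O-:2])C1.C/[CH:9]=[CH:8]\[N+](=O)[O-]>>C[C@H:9]1[O:2][N:6]2CCCC[C@@H:7]2[C@H:8]1[N+](=O)[O-]`. Partner A is `[O-:2][N+:6]1=[CH:7]CCCC1`, which bears O2, N6 and C7, and partner B is `C/[CH:9]=[CH:8]\[N+](=O)[O-]`, which bears C8 and C9. What sits on the reacting atoms? In partner A, O2 carries a formal negative charge and N6 a formal positive charge. N6 is double-bonded to C7, and C7 carries one hydrogen. Partner A is a six-membered ring. In partner B, a double bond joins C8 and C9; C8 bears the nitro group and C9 bears the methyl group.

The step drawn here, read from left to right, is a 1,3-dipolar cycloaddition of a nitrone to an alkene.

Which bonds must change? You can read that off as well: C7-C8 and O2-C9 form as new bonds, while C7-N6 and C8-C9 each drop to a single bond.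

What would you expect from the structures alone? The forecaster reasoned that the nitro group on C8 should draw electrons out of the alkene. The forecaster argued that the main orbital contact should run from the highest occupied orbital of the nitrone, largest on O2, to the lowest unoccupied orbital of the alkene, largest on C9. The forecaster concluded that O2-C9 should be further along than C7-C8 at the transition state. The forecaster expected C7-C8 to stay the longer of the two. The forecaster judged that the activated alkene should react readily and that counting from a complex should add to the barrier.

Now go to the saddle point. The optimised structure has C7-C8 at 2.24 Å and O2-C9 at 1.83 Å at the transition state. The forecast of 2.30 Å for C7-C8 is 0.06 Å longer than the calculated value and counts as a hit. The forecast of 2.02 Å for O2-C9 is 0.19 Å longer than the calculated value. And where must these bonds end up? The finished ring has C7-C8 at 1.55 Å at the product end of the path and O2-C9 at 1.43 Å.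

How far has each forming bond come? For that you need a yardstick: by bond order is meant the Wiberg bond order in the IAO basis, by charge the IAO charge, at B3LYP-D3(BJ)/def2-SVP. C7-C8 has made 34% of its change in bond order at the transition state, and O2-C9 has made 56% of its change in bond order. The blind forecast that O2-C9 would be further along than C7-C8 at the transition state has the numbers leaning in its favour: they put O2-C9 ahead, though not by enough on every measure for a firm call. What about the two drawn double bonds? The saddle point has a C7-N6 bond order of 1.40 at the transition state and a C8-C9 bond order of 1.29. The two forming bonds have made 45% of their change in bond order on average, and the saddle point is central. Does the path pause anywhere? The path has a single stage.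

Which partner gives electrons? Partner A has given up 0.16 e of charge at the transition state, and partner B has taken up 0.16 e of charge at the transition state.

Now you can turn to energies. Energies are given in electronic energy at ωB97M-V/def2-TZVP//B3LYP-D3(BJ)/def2-SVP in the gas phase and a barrier is counted from the complex of the two partners, unless something else is named. What does it cost to bend each partner into shape? The electronic distortion energy of partner A at B3LYP-D3(BJ)/def2-SVP in the gas phase, 14.3 kcal/mol, and that of partner B, 14.8 kcal/mol, are about the same. Against that stands an electronic interaction energy of -30.7 kcal/mol between the two distorted partners at the transition state at B3LYP-D3(BJ)/def2-SVP in the gas phase.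

How high is the climb? The calculation gives a barrier that comes to 12.7 kcal/mol in electronic energy above the complex of the two partners at ωB97M-V/def2-TZVP//B3LYP-D3(BJ)/def2-SVP in the gas phase. The blind forecast of 12.0 kcal/mol for the barrier in electronic energy above the complex of the two partners at ωB97M-V/def2-TZVP//B3LYP-D3(BJ)/def2-SVP in the gas phase lies 0.7 kcal/mol under the calculated value and counts as a hit.

Where does the step end? The path closes with a reaction energy that comes to -22.0 kcal/mol in electronic energy between the minima at the two ends of the path at ωB97M-V/def2-TZVP//B3LYP-D3(BJ)/def2-SVP in the gas phase. This step's numbers are for its exo transition state.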